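Which bonds change in the step `N[CH:3](O)[NH:6][CH:4](O)O>>N/[C:3](O)=[NH+:6]/[C-:4](O)O.[H][H]`, how far does its barrier differ between two kinds of calculation on one set of geometries, and what is to be allowed for on a next step of its class?

Sorted by what happens to the bonds, this step stands with steps that start from one molecule, from two public data sets, recomputed alike, in which likewise a hydrogen-hydrogen bond forms, two carbon-hydrogen bonds break and a carbon-nitrogen single bond becomes a double bond. For the class it counts which bonds change and which of them share an atom, nothing else in the molecule; no member has more than 7 non-hydrogen atoms.

H4-H3 has to be made, C4-H4 and C3-H3 have to be broken, and C3-N6 rises to a double bond. The reactant is one open-chain molecule with seven non-hydrogen atoms, and N6, which carries one hydrogen, is the link between its two carbons. C3 bears an amino group, a hydroxyl group and H3 besides N6. C4 bears two hydroxyl groups and H4 besides N6. No bond joins C3 to C4, so H3 and H4 start on two different carbons with N6 between them. The step gives two products. One is molecular hydrogen, the new bond between H4 and H3. The other is a neutral molecule with two formal charges: C3, now with three neighbours, is doubly bonded to N6, N6 bears the positive charge, and C4, with H4 gone, bears the negative charge on a carbon that has two hydroxyl groups and N6 as its neighbours.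

On geometries from B3LYP-D3(BJ)/def2-SVP throughout: electronic energies in the gas phase, with barriers from the minimum at the reactant end of the path. -1.5 kcal/mol: by so much this step's barrier moves from M06-2X/def2-TZVP, 82.2 kcal/mol, to ωB97M-V/def2-TZVP, 80.7 kcal/mol. Of its class 49 steps are computed alike: for them that move has a median of +0.1 kcal/mol, and eight of ten lie between -0.5 kcal/mol and +0.5 kcal/mol: this step lies under the lower end of that span. A small median move, +0.1 kcal/mol: the allowance is what to mind; the barrier at ωB97M-V/def2-TZVP of a next step computed alike is estimated by its barrier at M06-2X/def2-TZVP with the class's median added, give or take 0.6 kcal/mol: of the steps counted, eight of ten or more bear that out. Taken as it is, this step's barrier at M06-2X/def2-TZVP misses the one at ωB97M-V/def2-TZVP by 1.5 kcal/mol; once the median is added the distance is 1.6 kcal/mol (the sum: 82.3 kcal/mol): outside the allowance; for this one step adding the median widens the miss. This step is itself among the 49 steps counted.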